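The bonds to make and break can be read straight off the drawing: `FC(F)(F)c1cccc([C:5]#[N+:3][N-:2][C:6](C(F)(F)F)=[CH2:1])c1>>FC(F)(F)c1cccc([C:5]2=[N:3][N:2]=[C:6](C(F)(F)F)[CH2:1]2)c1`. C5-C1 forms, and that is the one new bond. C5 carries the aryl ring with its trifluoromethyl group, and C1 is the methylene end of the vinyl unit on C6, which holds a second trifluoromethyl group. Nothing comes apart outright, but the chain has to reorganise. C6-C1 drops to a single bond. N2-C6 rises to a double bond. C5-N3, drawn triple on the left, is drawn double on the right. The formal plus on N3 and the formal minus on N2 are gone from the product, whose ring holds five atoms: C5, N3, N2, C6 and C1. The step drawn here, read from left to right, is a 1,5-electrocyclisation of an N-vinyl nitrile imine.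

The saddle point and the minima on both sides were optimised at B3LYP-D3(BJ)/def2-SVP, and each other level in this comparison is a single point on those structures. A barrier quoted to me is always a barrier at some level, so I want to see the spread before I write one down. How high is the climb to closing C5-C1? How far does that number differ from level to level? And how much energy separates the open chain from the ring? Unless something else is named, an energy here is an electronic energy at B3LYP-D3(BJ)/def2-SVP in the gas phase and a barrier is counted from the reactant at its lowest located minimum.

I take the shifts first. With only the basis set changed, set against B3LYP-D3(BJ)/def2-SVP, B3LYP-D3(BJ)/def2-TZVP//B3LYP-D3(BJ)/def2-SVP lowers the barrier, counted from the reactant at its lowest located minimum, by 1.7 kcal/mol; both barriers are in electronic energy in the gas phase. Next comes a change of functional on the same basis set: set against B3LYP-D3(BJ)/def2-SVP, PBE0-D3(BJ)/def2-SVP//B3LYP-D3(BJ)/def2-SVP moves the barrier, counted from the reactant at its lowest located minimum, by 0.2 kcal/mol: the two values count as about the same; both barriers are in electronic energy in the gas phase. Then functional and basis set both change, and set against B3LYP-D3(BJ)/def2-SVP, M06-2X/6-31G(d)//B3LYP-D3(BJ)/def2-SVP moves the barrier, counted from the reactant at its lowest located minimum, by 0.4 kcal/mol: the two values count as about the same; both barriers are in electronic energy in the gas phase.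

Now the barriers themselves, in that order. The level of the geometry gives a 19.7 kcal/mol barrier above the reactant at its lowest located minimum, in electronic energy at B3LYP-D3(BJ)/def2-SVP in the gas phase. The first single point comes to an 18.0 kcal/mol barrier above the reactant at its lowest located minimum, in electronic energy at B3LYP-D3(BJ)/def2-TZVP//B3LYP-D3(BJ)/def2-SVP in the gas phase. The second stands at a 19.5 kcal/mol barrier above the reactant at its lowest located minimum, in electronic energy at PBE0-D3(BJ)/def2-SVP//B3LYP-D3(BJ)/def2-SVP in the gas phase. For the third, the ring closure has a 19.3 kcal/mol barrier above the reactant at its lowest located minimum, in electronic energy at M06-2X/6-31G(d)//B3LYP-D3(BJ)/def2-SVP in the gas phase.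

That leaves the far end of the path, the closed ring set against the open chain. The level of the geometry gives a -36.9 kcal/mol reaction energy between the reactant and the product, each at its lowest located minimum, in electronic energy at B3LYP-D3(BJ)/def2-SVP in the gas phase. The first single point comes to a -37.7 kcal/mol reaction energy between the reactant and the product, each at its lowest located minimum, in electronic energy at B3LYP-D3(BJ)/def2-TZVP//B3LYP-D3(BJ)/def2-SVP in the gas phase. The second stands at a -42.0 kcal/mol reaction energy between the reactant and the product, each at its lowest located minimum, in electronic energy at PBE0-D3(BJ)/def2-SVP//B3LYP-D3(BJ)/def2-SVP in the gas phase. For the third, the ring closure has a -45.4 kcal/mol reaction energy between the reactant and the product, each at its lowest located minimum, in electronic energy at M06-2X/6-31G(d)//B3LYP-D3(BJ)/def2-SVP in the gas phase. Outside that comparison, ωB97M-V/def2-TZVP, which benchmarks usually find more accurate, gives this step a reaction energy of -49.2 kcal/mol on the same geometries. ωB97M-V/def2-TZVP also gives this step a barrier of 14.9 kcal/mol, though there it is not clearly the better level.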